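`CC(C)OC[C@@:2]1([Cl:6])[N:8]=[N:9]1`

Take C2-N8 and C2-N9 in `CC(C)OC[C@@:2]1([Cl:6])[N:8]=[N:9]1>>CC(C)OC[C:2][Cl:6].[N:8]#[N:9]`: these are the two bonds you have to break, and the drawing makes no bond between atoms that were apart. As drawn, from left to right, this step is a loss of dinitrogen from a diazirine to a carbene. What is the reactant, then? You have a three-membered ring of C2, N8 and N9, with a double bond between the two nitrogens. What else sits on C2? Two groups: the chlorine Cl6 and a methylene carbon, and that methylene carries the oxygen of an isopropyl ether. Now read the right-hand side. N8 and N9 leave as dinitrogen, and N8-N9 rises to a triple bond. What remains of C2? It has four neighbours on the left and two on the right, Cl6 and the methylene carbon, and that two-coordinate C2 is the carbene centre. Every barrier is taken from the reactant at its lowest located minimum; barriers are told in electronic energy, at B3LYP-D3(BJ)/def2-SVP; a solvent model enters by single points alone, on the geometries optimised in the gas phase. This step's barrier stands at 35.1 kcal/mol in a conductor-like polarizable continuum model of acetonitrile and at 36.0 kcal/mol in the SMD (solvation model based on density) continuum model of acetonitrile: the change of model shifts the barrier by +0.9 kcal/mol. Across the 105 steps counted in this class, the median shift of the barrier is +0.6 kcal/mol; eight of ten lie between +0.1 kcal/mol and +1.0 kcal/mol; this step belongs to those counted and lies within that span. Should a further step of the class come up, to get the barrier in the SMD model of acetonitrile, add 0.6 kcal/mol to the one in the conductor-like model of acetonitrile; the margin on that is 0.5 kcal/mol, the farthest that the span runs from its median; such a margin leaves each model's own error aside; with 0.5 kcal/mol of margin on 0.6 kcal/mol, eight cases of ten share the sign of the shift, while its size runs from +0.1 kcal/mol to +1.0 kcal/mol. For the step at hand, 35.1 kcal/mol plus 0.6 kcal/mol gives 35.7 kcal/mol; computed in the SMD model of acetonitrile, the barrier is 36.0 kcal/mol, and that leaves 0.3 kcal/mol, inside the margin; with nothing added the gap would be 0.9 kcal/mol.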